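`COC(=O)[C:7]1=[C:5](C(F)(F)F)[CH2:2][S:3](=O)(=O)[CH2:6]1`

What happens to the loss of sulfur dioxide from this ring when the group on C7 is a methoxycarbonyl group in one molecule and a propyl chain in the other?

Let us start with what you can see in the drawings. The methoxycarbonyl member is `COC(=O)[C:7]1=[C:5](C(F)(F)F)[CH2:2][S:3](=O)(=O)[CH2:6]1` and the propyl member is `CCC[C:7]1=[C:5](C(F)(F)F)[CH2:2][S:3](=O)(=O)[CH2:6]1`. Each is a five-membered ring of four carbons and one sulfur, and the sulfur carries two oxygens. The ring double bond joins C5 and C7. C5 carries a trifluoromethyl group in both molecules, and C7 carries the group that varies. C2 and C6 are the two methylene ends bonded to S3. For the methoxycarbonyl member the whole change is `COC(=O)[C:7]1=[C:5](C(F)(F)F)[CH2:2][S:3](=O)(=O)[CH2:6]1>>COC(=O)[C:7]([C:5](C(F)(F)F)=[CH2:2])=[CH2:6].O=[S:3]=O`. C2-S3 and C6-S3 break, C2-C5 and C7-C6 rise to double bonds, and C5-C7 drops to a single bond. The varied group stands directly on a reacting atom, and the trifluoromethyl group stands on its neighbour C5.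

What might the structures alone lead you to think? The forecaster reasoned that the pi system would spread over C2, C5, C7 and C6 in the transition state. An ester group on C7 should take up electron density from that extended system, and it should stabilise the transition state relative to the reactant. In the reactant it would conjugate with a single alkene only. The forecaster judged that the propyl chain would have no such capacity and would change little between reactant and transition state. It expected the methoxycarbonyl member to have the lower barrier, and it guessed a size for the gap. Barriers are counted from the reactant at its lowest located minimum; unless something else is named they are given in electronic energy, in the gas phase, at ωB97M-V/def2-TZVP//B3LYP-D3(BJ)/def2-SVP. On the direction of the effect, the blind forecast that the methoxycarbonyl member would have the lower barrier holds: the barrier in electronic energy above the reactant at its lowest located minimum at ωB97M-V/def2-TZVP//B3LYP-D3(BJ)/def2-SVP in the gas phase for the methoxycarbonyl member, 33.2 kcal/mol, is lower than that for the propyl member, 35.0 kcal/mol. The blind forecast of 1.5 kcal/mol for the gap by which the methoxycarbonyl member would lie below the other, both barriers taken in electronic energy above the reactant at its lowest located minimum at ωB97M-V/def2-TZVP//B3LYP-D3(BJ)/def2-SVP in the gas phase, came out 0.3 kcal/mol too small, which counts as a hit. Going from one member to the other, the barrier in electronic energy above the reactant at its lowest located minimum at ωB97M-V/def2-TZVP//B3LYP-D3(BJ)/def2-SVP in the gas phase of the propyl member lies 1.8 kcal/mol above that of the methoxycarbonyl member.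

Now look inside each transition state. C6-S3 is the breaking bond on the carbon bonded to C7, and C2-S3 is the breaking bond on the carbon bonded to C5. By bond order is meant the Wiberg bond order in the IAO basis, at B3LYP-D3(BJ)/def2-SVP. Bond by bond, the two members are about the same in the mean share of their change in bond order that the two breaking bonds have made, the share of its change in bond order that C2-S3 has made, the share of its change in bond order that C6-S3 has made and the synchronicity, all at the transition state. As for where each saddle point stands on the path, the transition state is central in both members.

The step ends in two separate molecules, the diene and sulfur dioxide. The reaction energy in electronic energy between the separate, relaxed molecules of the two sides at ωB97M-V/def2-TZVP//B3LYP-D3(BJ)/def2-SVP in the gas phase for the methoxycarbonyl member, 14.4 kcal/mol, is lower than that for the propyl member, 18.4 kcal/mol.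

Last, look at the barriers at the level used for the geometries, and see for yourself how far the effect hangs on the level. The barrier in electronic energy above the reactant at its lowest located minimum at B3LYP-D3(BJ)/def2-SVP in the gas phase for the propyl member, 21.3 kcal/mol, is higher than that for the methoxycarbonyl member, 19.7 kcal/mol.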